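The bonds to be made and broken are named by the labels of `COC(=O)C[C:1]1=[C:3](C)[CH2:7]N(C)[CH2:8]1>>COC(=O)C[c:1]1[c:3](C)[cH:7]n(C)[cH:8]1.[H][H]`: H7-H8 forms, H7-C7 and C8-H8 break.

As drawn, from left to right, this step is a loss of dihydrogen from a five-membered ring (a 1,4-elimination across the ring).

What stands on the left? A single molecule, `COC(=O)C[C:1]1=[C:3](C)[CH2:7]N(C)[CH2:8]1`, whose ring holds four carbons and one nitrogen. The nitrogen bears a methyl group. C3 bears another methyl group, and C1 bears a methylene carbon joined to the carbonyl carbon of a methyl ester.

Where do the hydrogens that leave sit? H7 is one of the two hydrogens on C7, and H8 is one of the two on C8. Both C7 and C8 are bonded to the ring nitrogen, and neither C1 nor C3 carries a hydrogen.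

What stands on the right? Two molecules: `COC(=O)C[c:1]1[c:3](C)[cH:7]n(C)[cH:8]1`, a pyrrole ring, and `[H][H]`, dihydrogen. The dihydrogen consists of H7 and H8, joined by the new bond. Each of C7 and C8 now carries one hydrogen.

Which ring bonds change their drawn order? Written with localised bonds, the pyrrole ring shows three such changes: C7-C3 rises to a double bond, C1-C8 rises to a double bond, and C3-C1 drops to a single bond.

The two reaction energies told here are taken between the separate, relaxed molecules of the two sides, as the product side's energy less the reactant side's; energies, geometries and harmonic frequencies alike come from B3LYP-D3(BJ)/def2-SVP, gas phase; in this class one molecule becomes two; each species counts as an ideal gas at 1 atm, 298.15 K. This step's reaction energy is 6.3 kcal/mol in electronic energy and -8.3 kcal/mol in free energy: a correction of -14.6 kcal/mol. -8.8 kcal/mol is the entropy term by itself: splitting one molecule into two trades vibration for translation and rotation; zero-point energy and thermal enthalpy make up the other -5.8 kcal/mol of the correction.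

Class aside, over 8,144 computed steps in which one molecule becomes two, none larger than 24 non-hydrogen atoms, the correction has a median of -15.1 kcal/mol, and four in five lie between -17.1 kcal/mol and -13.3 kcal/mol; for a similar step of a class not counted here: take 15.1 kcal/mol off its electronic reaction energy; margin 2.0 kcal/mol. The margin is too narrow for some kinds of splitting, though, which take off about 18 kcal/mol. In this class by itself 210 steps are counted: a median correction of -14.7 kcal/mol, with four in five from -15.8 kcal/mol to -14.0 kcal/mol; the step told here stands inside that range. On a further step of the class the estimate of the reaction energy in free energy is its electronic reaction energy less 14.7 kcal/mol, give or take 1.1 kcal/mol, as far as that range reaches from the median; such a margin covers the correction alone and says nothing of how accurate either reaction energy is.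

On this step the coarser rule gives -8.8 kcal/mol against -8.3 kcal/mol computed: 0.5 kcal/mol apart, inside the coarser rule's margin of 2.0 kcal/mol. With the class known, 6.3 kcal/mol less 14.7 kcal/mol comes to -8.4 kcal/mol, which leaves 0.1 kcal/mol to the computed -8.3 kcal/mol, inside the class's margin of 1.1 kcal/mol; the nearer estimate is the class's.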